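`CC(C)C[C:7](=[O:8])[CH:3]=[C:1]=[O:5].C[C:2]#[C:6]C`

Notes for later, read from the drawing first. On the ketene side, C7 carries the isobutyl group and the carbonyl oxygen O8, and it is joined to C3, which bears one hydrogen. C3 is double-bonded to C1, the central ketene carbon, and O5 sits on C1. On the alkyne side, C2 and C6 are triple-bonded to each other, and each bears a methyl group.

The reaction as drawn: `CC(C)C[C:7](=[O:8])[CH:3]=[C:1]=[O:5].C[C:2]#[C:6]C>>CC(C)C[c:7]1[o:8][c:2](C)[c:6](C)[c:1](=[O:5])[cH:3]1`. The step drawn here, read from left to right, is a [4+2] cycloaddition of an alpha-oxoketene with an alkyne to a 4H-pyran-4-one. Two bonds form, O8-C2 and C1-C6. The drawn product holds a six-membered ring with one oxygen in it. In that product O8 sits between C7 and C2, C6 is joined to C1, and O5 stays on C1 as the ring carbonyl oxygen.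

The forecaster reasoned that C1 would be an intensely electrophilic site and that C6 would attack it as a soft carbon nucleophile. O8 should be a poor nucleophile, so O8-C2 was expected to trail C1-C6. The forecaster pictured two stages through the one transition state: alkyne attack on C1 would come first, and the oxygen ring closure would come second. The forecaster argued that the alkyne would be a stiff partner with only mildly donating methyl groups, and it reasoned that the ketene's reactivity would keep the barrier within reach. The forecaster judged that the transition state would be central.

Now the calculation. What follows is electronic energy at B3LYP-D3(BJ)/def2-SVP in the gas phase wherever nothing else is named, with each barrier counted from the complex of the two partners. The bond orders are of Wiberg's kind, in the IAO basis.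

Where does the transition state lie? The transition state lies at 34% of the stretch of the path in which the bonds change. Look at O8-C2 and C1-C6 here: at 34% of the stretch of the path in which the bonds change the electronic energy at B3LYP-D3(BJ)/def2-SVP in the gas phase is 20.8 kcal/mol above the complex of the two partners, with O8-C2 at 2.35 Å (bond order 0.12), C1-C6 at 1.93 Å (0.43). For this saddle the calculation gives a barrier of 26.4 kcal/mol in electronic energy above the complex of the two partners at ωB97M-V/def2-TZVP//B3LYP-D3(BJ)/def2-SVP in the gas phase. The path's own figure is a barrier of 20.8 kcal/mol in electronic energy above the complex of the two partners at B3LYP-D3(BJ)/def2-SVP in the gas phase. The blind forecast of 23.0 kcal/mol for the barrier in electronic energy above the complex of the two partners at B3LYP-D3(BJ)/def2-SVP in the gas phase lies 2.2 kcal/mol over the calculated value.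

Next, the progress of O8-C2 and C1-C6 at this saddle. The blind forecast that the transition state would be central does not hold: judged by how far the bond changes have come at the transition state, 27% on average (under 40% early, over 60% late), the transition state is early; the per cent of the stretch says where it lies on the way, which is another measure.

Do O8-C2 and C1-C6 change together or one after the other? The blind forecast that C1-C6 would change before O8-C2 along the path holds: along the path O8-C2 lags behind C1-C6. C1-C6 reaches half of its change at 40% of the stretch of the path in which the bonds change, and O8-C2 reaches half of its change at 66% of that stretch.

The shape of the whole path: the blind forecast that the path would run in two stages does not hold: the path runs in one stage.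

Last stop on the stretch, O8-C2 and C1-C6 again: at 99% of the stretch of the path in which the bonds change the electronic energy at B3LYP-D3(BJ)/def2-SVP in the gas phase is 22.5 kcal/mol below the complex of the two partners, with O8-C2 at 1.47 Å (bond order 0.97), C1-C6 at 1.50 Å (1.01). At 99% of that stretch the path is not yet at its end: the energy there lies 31.5 kcal/mol above the minimum at the product end of the path. The step as a whole has a reaction energy in electronic energy between the minima at the two ends of the path at B3LYP-D3(BJ)/def2-SVP in the gas phase that comes to -54.0 kcal/mol.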